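`C[C:9](C)=[NH+:1][C-:3](N)N.[H][H]`

Student: When dihydrogen adds across this molecule, which bonds change, and where along the way does the energy peak?

Begin with the ring of atoms in which the bonds change. It has five members: C3, N1, C9, Ha and Hb. Three of them belong to the heavy partner, `C[C:9](C)=[NH+:1][C-:3](N)N`. There N1 carries the formal positive charge and is drawn with a double bond to C9, the carbon that holds the two methyl groups. On its other side N1 is bonded to C3, which carries the formal negative charge and two amino groups. The remaining two ring members, Ha and Hb, are the atoms of the second partner, `[H][H]`. The ring is closed when Ha faces C9 and Hb faces C3.

Now compare with the product, `C[CH:9](C)[NH:1][CH:3](N)N`. C9 has picked up Ha and C3 has picked up Hb, while N1 sits between them with single bonds on both sides and the formal charges are gone. Reading the two drawings against each other gives the list of changes. C9-Ha forms. C3-Hb forms. Ha-Hb breaks.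

That leaves several things open, and the drawings alone cannot answer them. Where on the path does the transition state lie? How far have the changing bonds come there? How high is the climb? Is there a resting place on the way, or does everything happen in a single sweep?

Two conventions are needed for what comes next. On the bonding side, charges are IAO charges and bond orders are Wiberg bond orders in the IAO basis. On the energy side, unless something else is named, an energy here is an electronic energy at B3LYP-D3(BJ)/def2-SVP in the gas phase, and a barrier is counted from the complex of the two partners.

Let us walk the path from the reactant end. At our opening stop, look at the distance between the two hydrogen atoms and at the two gaps to carbon. The calculation gives the following there: 27% into the stretch of the path in which the bonds change, the electronic energy at B3LYP-D3(BJ)/def2-SVP in the gas phase stands at 5.2 kcal/mol above the complex of the two partners; C3-Hb is 2.30 Å long (bond order 0.08), C9-Ha is 1.96 Å long (0.13), Ha-Hb is 0.81 Å long (0.85).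

Next, look for the top of the climb. According to the calculation, the transition state lies at 50% of the stretch of the path in which the bonds change. Its height comes out as a 6.8 kcal/mol barrier in electronic energy above the complex of the two partners at B3LYP-D3(BJ)/def2-SVP in the gas phase. With the energy recalculated on the same geometry, the calculation gives a 7.6 kcal/mol barrier in electronic energy above the complex of the two partners at ωB97M-V/def2-TZVP//B3LYP-D3(BJ)/def2-SVP in the gas phase.

How far have the bonds come at that summit? In the calculation, judged by how far the bond changes have come, the transition state is early. For the hydrogen pair and the bond to the carbon bearing the methyl groups, at the transition state, Ha-Hb and C9-Ha are about equally far along.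

You also asked, in effect, about a resting place. On that the calculation finds that the path runs in one stage.

Finally, go on to the product end of the stretch and look at the same three distances again, together with the energy. By the calculation, 96% into the stretch of the path in which the bonds change, the electronic energy at B3LYP-D3(BJ)/def2-SVP in the gas phase stands at -34.6 kcal/mol above the complex of the two partners; C3-Hb is 1.35 Å long (bond order 0.81), C9-Ha is 1.15 Å long (0.88), Ha-Hb is 1.66 Å long (0.04).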